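`c1cc(-c2cn[c:5]([N:9]=[N+:3]=[N-:2])[n:8]c2)ccn1`

N8-N2 is the one bond that has to be made, and no bond has to be broken: the terminal nitrogen N2 of the azide group closes onto the ring nitrogen N8 of the pyrimidine. The starting molecule, `[N-:2]=[N+:3]=[N:9][c:5]1ncc(-c2ccncc2)c[n:8]1`, is a pyrimidine carrying two groups. The pyrimidine is a six-membered ring of four carbons and two nitrogens. Its carbon C5 stands between those two nitrogens, with N8 on one side and an unlabelled nitrogen on the other. C5 bears the azide group, a chain of three nitrogens in the order N9, N3, N2, attached through N9. As drawn, N3 carries a positive formal charge and N2 a negative one, and double bonds link N9 to N3 and N3 to N2. The second group is a pyridine ring, attached through the carbon opposite its own nitrogen to the pyrimidine carbon opposite C5. The other neighbour of N8 is a ring carbon bearing a hydrogen, and that carbon sits next to the one carrying the pyridine. Drawn as a single bond in the starting molecule, C5-N9 gains double-bond character in the product, `c1cc(-c2cn[c:5]3[n:9][n:3][n:2][n:8]3c2)ccn1`. N3-N2 stays between the same two atoms and ends up as a ring bond. The new ring has five members, one carbon and four nitrogens, and it is fused to the six-membered ring of the pyrimidine. The two rings share the bond between C5 and N8. N8 now has three neighbours: C5, N2 and the ring carbon bearing a hydrogen. The drawn formal charges of the azide group are gone from the product. The pyridine ring stays on the same carbon, opposite C5, with its own atoms and its link to the pyrimidine as they were.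

This reaction's class has a card, which rests on 38 reactions of our own computing; each is, as drawn, an azide-tetrazole ring closure, and has a path that joins its two ends; all of them start from a 2-azidopyrimidine with a group at position 5. The level is ωB97M-V/def2-TZVP//B3LYP-D3(BJ)/def2-SVP in the gas phase, the energies are electronic, and a barrier counts from the minimum at the reactant end of the path. Eight of ten barriers of the card lie between 23.9 kcal/mol and 24.5 kcal/mol; the median is 24.2 kcal/mol. The card's test on itself: each member is left out in turn and given the median of the others; the mean absolute error is 0.2 kcal/mol, and 100% of the estimates lie within two kcal/mol. The card's estimate for this reaction, made without it, comes to 24.1 kcal/mol. Computed for this reaction itself, the barrier is 24.3 kcal/mol. Against the card's middle eight tenths this barrier lies inside the span. The estimate missed by 0.2 kcal/mol, too low; that is about as large as the card's mean error of 0.2 kcal/mol. At the saddle point, for N8-N2 the card's middle eight tenths run from 1.93 Å to 1.94 Å, the card's estimate is 1.93 Å, the calculated length 1.93 Å. As judged by how far its bonds have changed, the saddle point is early.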